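We begin with what is drawn, `C[C:7]#[N+:4][CH2-:2].COc1cccc([C:6]#[C:8]C)c1>>COc1cccc([C:6]2=[C:8](C)[CH2:2][N:4]=[C:7]2C)c1`, and with the groups on the reacting atoms. On the nitrile ylide, C7 carries a methyl group, and N4 joins it to the methylene carbon C2. On the alkyne, C6 carries the methoxyphenyl ring and C8 carries a methyl group. We see that C7-C6 and C2-C8 form, and that C6-C8 and N4-C7 each drop to a double bond. The drawn product holds a five-membered ring with one nitrogen atom, a carbon-nitrogen double bond and a carbon-carbon double bond.

As drawn, from left to right, this step is a 1,3-dipolar cycloaddition of a nitrile ylide to an alkyne.

From these structures the forecaster expected a reactive dipole with a small orbital gap to the alkyne. The forecaster reasoned that the methyl groups on C7 and C8 and the aryl group on C6 should raise the barrier. It thought an alkyne a slightly less willing partner than an alkene. The forecaster concluded that a real barrier should remain. The forecaster argued that a high-energy dipole and two strong new carbon-carbon bonds should make the step strongly downhill. It expected a ring with a saturated methylene carbon to keep the release from being extreme.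

Now we need energies on the board, and for these, unless something else is named, an energy here is an electronic energy at ωB97M-V/def2-TZVP on geometries from B3LYP-D3(BJ)/def2-SVP in the gas phase, and a barrier is counted from the separated molecules. The calculation places the saddle point at a barrier of 9.2 kcal/mol in electronic energy above the separated molecules at ωB97M-V/def2-TZVP//B3LYP-D3(BJ)/def2-SVP in the gas phase. The blind forecast of 11.0 kcal/mol for the barrier in electronic energy above the separated molecules at ωB97M-V/def2-TZVP//B3LYP-D3(BJ)/def2-SVP in the gas phase lies 1.8 kcal/mol over the calculated value and counts as a hit.

Let us walk through the kinds of energy at this same saddle point. Next in line stands a barrier of 9.9 kcal/mol in electronic energy with zero-point energy above the separated molecules at ωB97M-V/def2-TZVP//B3LYP-D3(BJ)/def2-SVP in the gas phase. The enthalpy of activation is the heat content of the saddle point over that of the starting point, with vibrational and thermal motion included. Here we write a barrier of 9.6 kcal/mol in enthalpy above the separated molecules at ωB97M-V/def2-TZVP//B3LYP-D3(BJ)/def2-SVP in the gas phase. Free energy comes next, and we have a barrier of 22.1 kcal/mol in free energy (harmonic, 1 atm) above the separated molecules at ωB97M-V/def2-TZVP//B3LYP-D3(BJ)/def2-SVP in the gas phase. Treating the low modes differently brings us to a barrier of 22.9 kcal/mol in free energy (low modes after Grimme, 1 atm) above the separated molecules at ωB97M-V/def2-TZVP//B3LYP-D3(BJ)/def2-SVP in the gas phase. A change of standard state gives us a barrier of 20.2 kcal/mol in free energy (harmonic, 1 M) above the separated molecules at ωB97M-V/def2-TZVP//B3LYP-D3(BJ)/def2-SVP in the gas phase. With both changes we arrive at a barrier of 21.0 kcal/mol in free energy (low modes after Grimme, 1 M) above the separated molecules at ωB97M-V/def2-TZVP//B3LYP-D3(BJ)/def2-SVP in the gas phase.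

Now the starting point of the count. The two partners also form a complex at the reactant end of the path, and from there we find a barrier of 15.6 kcal/mol in electronic energy above the complex of the two partners at ωB97M-V/def2-TZVP//B3LYP-D3(BJ)/def2-SVP in the gas phase. From that same complex, the free energy shows a barrier of 17.5 kcal/mol in free energy (harmonic, 1 atm) above the complex of the two partners at ωB97M-V/def2-TZVP//B3LYP-D3(BJ)/def2-SVP in the gas phase. Counted from the complex of the two partners the barrier in electronic energy at B3LYP-D3(BJ)/def2-SVP in the gas phase is 8.3 kcal/mol higher than counted from the separated molecules. The depth of the complex is no sharp number here: in a double-zeta basis close partners borrow each other's basis functions, and that lowers both the complex and the transition state by a few kcal/mol against the separated molecules.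

Where does the step lead? We begin with a reaction energy of -81.8 kcal/mol in electronic energy between the minima at the two ends of the path at B3LYP-D3(BJ)/def2-SVP in the gas phase. The path ends on a reaction energy of -88.8 kcal/mol in electronic energy between the minima at the two ends of the path at ωB97M-V/def2-TZVP//B3LYP-D3(BJ)/def2-SVP in the gas phase. We also have a reaction energy of -95.1 kcal/mol in electronic energy between the separate, relaxed molecules of the two sides at ωB97M-V/def2-TZVP//B3LYP-D3(BJ)/def2-SVP in the gas phase. The blind forecast of -62.0 kcal/mol for the reaction energy in electronic energy between the separate, relaxed molecules of the two sides at ωB97M-V/def2-TZVP//B3LYP-D3(BJ)/def2-SVP in the gas phase lies 33.1 kcal/mol over the calculated value.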